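How high is the barrier of the step `O=c1o[cH:4][c:6](C(F)(F)F)[cH:8][cH:7]1.c1coc([C:1]#[CH:2])n1>>O=C1O[C@H:4]2[C:6](C(F)(F)F)=[CH:8][C@@H:7]1[C:1](c1ncco1)=[CH:2]2`, and which number does the word barrier stand for?

In `O=c1[cH:7][cH:8][c:6](C(F)(F)F)[cH:4]o1`, C4 carries a hydrogen and is bonded to the ring oxygen, the trifluoromethyl group sits on the neighbouring C6, and C7 is bonded to the carbonyl carbon. In `[CH:2]#[C:1]c1ncco1`, the oxazole ring sits on C1 and C2 carries a hydrogen. As drawn, C7-C1 and C4-C2 form, C8-C6 rises to a double bond, C1-C2 drops from a triple to a double bond, and C7-C8 and C6-C4 drop to single bonds. The ester group remains as a bridge between C4 and C7. As drawn, from left to right, this step is a Diels-Alder reaction of a 2-pyrone with an alkyne.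

The forecaster reasoned that the ring would be a poor diene and that the trifluoromethyl group would make it electron-poor. It thought the oxazole group moderately withdrawing, so it expected a poor orbital match between two electron-deficient partners. The forecaster thought alkynes slower dienophiles than alkenes, and it expected a barrier above that of an ordinary diene with an activated alkene. The forecaster reasoned that turning the pyrone into a bicyclic lactone would cost much of the energy gained. It reasoned that the new sigma bonds and a new double bond conjugated to the oxazole ring would still count in favour, and it expected the step to stay downhill.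

The answer needs a convention: the level is ωB97M-V/def2-TZVP//B3LYP-D3(BJ)/def2-SVP in the gas phase and the energies are given in electronic energy, unless something else is named; a barrier is counted from the separated molecules. For the saddle point, the calculation arrives at a 20.8 kcal/mol barrier in electronic energy above the separated molecules at ωB97M-V/def2-TZVP//B3LYP-D3(BJ)/def2-SVP in the gas phase. The blind forecast of 27.0 kcal/mol for the barrier in electronic energy above the separated molecules at ωB97M-V/def2-TZVP//B3LYP-D3(BJ)/def2-SVP in the gas phase came out 6.2 kcal/mol too high.

Now the kind of energy. Going from electronic energy to electronic energy with zero-point energy at B3LYP-D3(BJ)/def2-SVP in the gas phase moves the barrier, counted from the separated molecules, by 0.6 kcal/mol, which counts as about the same, and going from electronic energy to enthalpy at B3LYP-D3(BJ)/def2-SVP in the gas phase moves the barrier, counted from the separated molecules, by 0.3 kcal/mol, which counts as about the same.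

The free energy of activation is the difference in Gibbs free energy between the saddle point and the separated molecules, at a chosen temperature and standard state. The step then shows a 34.1 kcal/mol barrier in free energy (harmonic, 1 atm) above the separated molecules at ωB97M-V/def2-TZVP//B3LYP-D3(BJ)/def2-SVP in the gas phase. With both the treatment of the low modes and the standard state changed, the same saddle point has a 33.4 kcal/mol barrier in free energy (low modes after Grimme, 1 M) above the separated molecules at ωB97M-V/def2-TZVP//B3LYP-D3(BJ)/def2-SVP in the gas phase.

The level of theory is the next question. Keeping the structures of the saddle point and of the minima on both sides as B3LYP-D3(BJ)/def2-SVP gave them, the barrier in electronic energy above the separated molecules in the gas phase is 15.7 kcal/mol at B3LYP-D3(BJ)/def2-SVP, 19.8 kcal/mol at B3LYP-D3(BJ)/def2-TZVP, 13.3 kcal/mol at PBE0-D3(BJ)/def2-SVP, 16.6 kcal/mol at PBE0-D3(BJ)/def2-TZVP and 20.8 kcal/mol at ωB97M-V/def2-TZVP.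

A continuum medium comes last. Going from the gas phase to a conductor-like polarizable continuum model of acetonitrile at B3LYP-D3(BJ)/def2-SVP, in electronic energy, raises the barrier, counted from the separated molecules, by 1.9 kcal/mol.

Where does the step lead? The step has a reaction energy in electronic energy between the minima at the two ends of the path at ωB97M-V/def2-TZVP//B3LYP-D3(BJ)/def2-SVP in the gas phase that comes to -39.8 kcal/mol. The blind forecast of -11.0 kcal/mol for the reaction energy in electronic energy between the separate, relaxed molecules of the two sides at ωB97M-V/def2-TZVP//B3LYP-D3(BJ)/def2-SVP in the gas phase came out 35.0 kcal/mol too high.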